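Student: When isobutene meets this hydroxy dioxirane, how does the perester come about along the path?

Tutor: Let us begin at the reactant end, with both molecules still as drawn. One partner is `C[C:7](C)=[CH2:8]`. Its carbon C7 bears two methyl groups and is doubly bonded to the methylene end C8. The other partner is `C[C:6]1([OH:5])O[O:4]1`. Here C6 sits in a ring of three atoms with two oxygens, one of which is O4. C6 also carries a methyl group and the hydroxyl oxygen O5, and O5 holds H5. The product is `C[C:7](C)([O:4]O[C:6](C)=[O:5])[CH3:8]`.

Compare the two sides and the list of changes writes itself. C8-H5 forms, which turns the methylene end into a third methyl group on C7. C7-O4 forms too, and it ties the two partners into one molecule. O5-H5 breaks. C6-O4 breaks, so the small ring opens while the oxygen-oxygen link stays. C6-O5 rises to a double bond, and C7-C8 drops to a single bond. The reacting atoms C7, C8, H5, O5, C6 and O4 close a ring of six atoms at the transition state.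

That leaves several questions open. Where on the path does the transition state lie? How high is it? Which of the changing bonds have come further when the top is reached?

Two conventions are needed for what comes next: bond orders are Wiberg bond orders in the IAO basis, and energies are given in electronic energy at B3LYP-D3(BJ)/def2-SVP in the gas phase, unless something else is named, and a barrier is counted from the complex of the two partners.

Now walk the path. At its beginning, look at where H5 stands between O5 and C8, and at how distant O4 still is from C7: 1% into the stretch of the path in which the bonds change, the electronic energy at B3LYP-D3(BJ)/def2-SVP in the gas phase stands at 13.9 kcal/mol above the complex of the two partners; C8-H5 is 1.74 Å long (bond order 0.10), C7-O4 is 2.37 Å long (0.03), O5-H5 is 1.00 Å long (0.73), C6-O4 is 1.43 Å long (0.83).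

Next, the position of the top. According to the calculation, the transition state comes at 28% of the stretch of the path in which the bonds change, and judged by how far the bond changes have come, the transition state is central. The hydrogen and the two bonds at O4 are what to compare there. On the forming side, at the transition state, C7-O4 is less advanced than C8-H5, and at the transition state, C6-O4 is less advanced than C8-H5. Seen from the bond that gives up the hydrogen, at the transition state, O5-H5 is further along than C7-O4, and at the transition state, O5-H5 is further along than C6-O4.

Is there any resting place between the hydrogen's move and the changes at O4? In the computed profile, the path has a single stage.

Beyond the top, turn to O4 itself, which has to leave C6 and settle on C7. Look at both of its distances at the middle of the stretch, and check what remains between O5 and H5: 50% into the stretch of the path in which the bonds change, the electronic energy at B3LYP-D3(BJ)/def2-SVP in the gas phase stands at 24.8 kcal/mol above the complex of the two partners; C8-H5 is 1.11 Å long (bond order 0.80), C7-O4 is 2.02 Å long (0.51), O5-H5 is 1.67 Å long (0.09), C6-O4 is 1.78 Å long (0.30).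

The height remains. The top of this path corresponds to a barrier in electronic energy above the complex of the two partners at B3LYP-D3(BJ)/def2-SVP in the gas phase that comes to 33.9 kcal/mol. A second energy evaluation on the same geometries yields a barrier in electronic energy above the complex of the two partners at ωB97M-V/def2-TZVP//B3LYP-D3(BJ)/def2-SVP in the gas phase that comes to 39.0 kcal/mol.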